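Look at what sits on the reacting atoms in `F[C@H:4]([CH:8]=[CH2:5])[C@H:3](c1ccccc1)[CH:2]=[CH2:1]>>F/[CH:4]=[CH:8]\[CH2:5][CH2:1]/[CH:2]=[CH:3]/c1ccccc1`. C3 carries a phenyl group and C4 a fluorine atom, and these two carbons are bonded to each other. Each also carries a vinyl arm: C2 and C1 on C3, C8 and C5 on C4.

What must change? C4-C3 breaks and C5-C1 forms, while C8-C4 and C3-C2 each rise to a double bond, and C5-C8 and C2-C1 each drop to a single bond. The step drawn here, read from left to right, is a Cope rearrangement. At the saddle point the six reacting atoms lie roughly as in the boat form of cyclohexane.

What should the two groups do? The forecaster reasoned that the phenyl group would stabilise the character developing at C3 and would weaken C4-C3. It thought that the fluorine would loosen that bond too, through its inductive pull. Both groups should make the breaking easier than in the unsubstituted diene, and the barrier should fall below that parent case. The boat arrangement should lie above the chair, and that penalty should work against the two groups. For the other end of the step, the forecaster reasoned that the product would gain from the conjugation of the phenyl group with a double bond, so it expected the product to lie below the reactant.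

So how high is the barrier? The setting, unless another is named: electronic energy, ωB97M-V/def2-TZVP//B3LYP-D3(BJ)/def2-SVP, the gas phase, with a barrier measured from the reactant at its lowest located minimum. The calculation gives a barrier of 43.6 kcal/mol at ωB97M-V/def2-TZVP//B3LYP-D3(BJ)/def2-SVP in the gas phase, in electronic energy, above the reactant at its lowest located minimum. The blind forecast of 35.0 kcal/mol for the barrier in electronic energy above the reactant at its lowest located minimum at ωB97M-V/def2-TZVP//B3LYP-D3(BJ)/def2-SVP in the gas phase proved 8.6 kcal/mol too low.

Where else can you start the count? The minimum at the reactant end of the path is a starting point of its own, and from there you get a barrier of 43.6 kcal/mol at ωB97M-V/def2-TZVP//B3LYP-D3(BJ)/def2-SVP in the gas phase, in electronic energy, above the minimum at the reactant end of the path.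

Now keep the structures and change the method. One set of structures, the saddle point and the minima on both sides as optimised at B3LYP-D3(BJ)/def2-SVP, gives a barrier in electronic energy above the reactant at its lowest located minimum in the gas phase of 33.6 kcal/mol at B3LYP-D3(BJ)/def2-SVP, 41.1 kcal/mol at M06-2X/6-311+G(d,p), 40.8 kcal/mol at M06-2X/def2-TZVP and 43.6 kcal/mol at ωB97M-V/def2-TZVP. Take the shifts against the method of the geometry. From B3LYP-D3(BJ)/def2-SVP to M06-2X/6-311+G(d,p)//B3LYP-D3(BJ)/def2-SVP the barrier, counted from the reactant at its lowest located minimum, rises by 7.5 kcal/mol; both barriers are in electronic energy in the gas phase. With the other basis set, from B3LYP-D3(BJ)/def2-SVP to M06-2X/def2-TZVP//B3LYP-D3(BJ)/def2-SVP the barrier, counted from the reactant at its lowest located minimum, rises by 7.2 kcal/mol; both barriers are in electronic energy in the gas phase.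

What happens when you add a continuum medium? At B3LYP-D3(BJ)/def2-SVP, in electronic energy, a conductor-like polarizable continuum model of acetonitrile in place of the gas phase moves the barrier, counted from the reactant at its lowest located minimum, by 0.6 kcal/mol: the two values count as about the same. Change the model, and at B3LYP-D3(BJ)/def2-SVP, in electronic energy, the SMD (solvation model based on density) continuum model of acetonitrile in place of the gas phase moves the barrier, counted from the reactant at its lowest located minimum, by 0.3 kcal/mol: the two values count as about the same. Now you switch solvent. At B3LYP-D3(BJ)/def2-SVP, in electronic energy, a conductor-like polarizable continuum model of toluene in place of the gas phase moves the barrier, counted from the reactant at its lowest located minimum, by 0.4 kcal/mol: the two values count as about the same. Change the model once more, and at B3LYP-D3(BJ)/def2-SVP, in electronic energy, the SMD (solvation model based on density) continuum model of toluene in place of the gas phase moves the barrier, counted from the reactant at its lowest located minimum, by 0.2 kcal/mol: the two values count as about the same.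

Where does the step lead? The path ends at a reaction energy of -1.8 kcal/mol at ωB97M-V/def2-TZVP//B3LYP-D3(BJ)/def2-SVP in the gas phase, in electronic energy, between the minima at the two ends of the path. The same two minima show a reaction energy of -5.4 kcal/mol at B3LYP-D3(BJ)/def2-SVP in the gas phase, in electronic energy, between the minima at the two ends of the path. The step also has a reaction energy of -3.6 kcal/mol at ωB97M-V/def2-TZVP//B3LYP-D3(BJ)/def2-SVP in the gas phase, in electronic energy, between the reactant and the product, each at its lowest located minimum. The blind forecast of -6.0 kcal/mol for the reaction energy in electronic energy between the reactant and the product, each at its lowest located minimum at ωB97M-V/def2-TZVP//B3LYP-D3(BJ)/def2-SVP in the gas phase proved 2.4 kcal/mol too low.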